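`C/[N:2]=[CH:9]/[N-:8][N+:4]#[C:7]c1cccnc1`

A methyl group sits on N2 and a pyridine ring on C7, the two atoms that the step joins in `C/[N:2]=[CH:9]/[N-:8][N+:4]#[C:7]c1cccnc1>>C[n:2]1[cH:9][n:8][n:4][c:7]1-c1cccnc1`. As drawn, from left to right, this step is a ring closure of an N-imidoyl nitrile imine to a 4H-1,2,4-triazole. The reactant is an open chain that runs from N2 to C7. N2 is double-bonded to C9, and C9 carries one hydrogen and a single bond to N8. N8 bears a formal negative charge and is bonded to N4, which bears a formal positive charge and a triple bond to C7. The pyridine ring is attached to C7 through the ring carbon beta to its nitrogen. The new bond C7-N2 forms between the two ends of the chain. C9-N2 drops to a single bond, and N8-C9 rises to a double bond. C7-N4, triple in the reactant, is drawn double in the product. N2 then carries three single bonds, to the methyl carbon, C9 and C7. The product is a neutral five-membered ring of three nitrogens and two carbons. A barrier is counted from the reactant at its lowest located minimum; the level is B3LYP-D3(BJ)/def2-SVP throughout, and the kind of energy is electronic; the geometries are those optimised in the gas phase, and a solvent model enters by single-point energies on them. This step's barrier is 5.8 kcal/mol in the gas phase and 6.0 kcal/mol in a conductor-like polarizable continuum model of toluene: the change of medium shifts the barrier by +0.2 kcal/mol. Taking the 44 counted steps of the class together, a median shift of +0.5 kcal/mol is found, and a span of +0.2 kcal/mol to +0.8 kcal/mol for eight of ten; this step belongs to those counted and lies at the lower edge of that span. Turning to a further step of this class, its barrier in the gas phase plus 0.5 kcal/mol stands for the one in the conductor-like model of toluene; the margin on that is 0.3 kcal/mol, the farthest that the span runs from its median; what the margin covers is the shift's spread among the counted steps, not a model's error; the margin of this class is larger than half of its median shift (0.3 kcal/mol against 0.5 kcal/mol): in eight of ten counted steps the barrier shifts the same way, by +0.2 kcal/mol at one end and +0.8 kcal/mol at the other. Carried out on this step, the rule gives 5.8 kcal/mol plus 0.5 kcal/mol, that is 6.3 kcal/mol, while the conductor-like model of toluene gives 6.0 kcal/mol, so that 0.3 kcal/mol lies between the two, inside the margin; the barrier in the gas phase, left as it is, lies 0.2 kcal/mol from the value computed in the conductor-like model of toluene: nearer than the rule's estimate.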